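Notes to self on a single step. The step as drawn: `C[N:7]([CH2:6][CH:3]=[CH2:1])[C:2](c1ccc(C#N)cc1)=[CH2:8]>>C/[N:7]=[C:2](\c1ccc(C#N)cc1)[CH2:8][CH2:1][CH:3]=[CH2:6]`. C2 carries three things: the methylene end C8 through its double bond, N7, and a benzene ring with a cyano group opposite the point of attachment. N7 carries a methyl group and the allyl chain, joined through C6; C3 is the middle carbon of that chain and C1 its methylene end.

Reading across to the product: C8-C1 forms and N7-C6 breaks. C2-N7 rises to a double bond, C8-C2 drops to a single bond, C6-C3 rises to a double bond and C3-C1 drops to a single bond. As drawn, from left to right, this step is a Claisen-type [3,3]-sigmatropic rearrangement of an allyl vinyl or allyl aryl ether, sulfide or amine. At the saddle point the reacting atoms form a ring of six atoms, a chair.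

The saddle point and the minima on both sides were optimised at B3LYP-D3(BJ)/def2-SVP, and that is the geometry's own level. Every other level below is a single point on those same structures. What I want to keep for later: how high is the barrier at each level? What does the reaction energy come to at each? And how far does each barrier stand from the one at the geometry's own level? I take the levels functional by functional, and within each by basis set.

Unless something else is named, barriers are counted from the reactant at its lowest located minimum and given in electronic energy, in the gas phase, at B3LYP-D3(BJ)/def2-SVP. With that settled, the step costs a barrier of 37.3 kcal/mol at B3LYP-D3(BJ)/def2-SVP in the gas phase, in electronic energy, above the reactant at its lowest located minimum. The first single point carries a barrier of 39.4 kcal/mol at M06-2X/6-31G(d)//B3LYP-D3(BJ)/def2-SVP in the gas phase, in electronic energy, above the reactant at its lowest located minimum. The second comes to a barrier of 40.6 kcal/mol at M06-2X/def2-TZVP//B3LYP-D3(BJ)/def2-SVP in the gas phase, in electronic energy, above the reactant at its lowest located minimum. Then the next functional, starting with the third single point, which gives a barrier of 43.0 kcal/mol at ωB97X-D/def2-SVP//B3LYP-D3(BJ)/def2-SVP in the gas phase, in electronic energy, above the reactant at its lowest located minimum. The fourth has a barrier of 41.3 kcal/mol at ωB97X-D/6-311+G(d,p)//B3LYP-D3(BJ)/def2-SVP in the gas phase, in electronic energy, above the reactant at its lowest located minimum. The fifth has a barrier of 41.6 kcal/mol at ωB97X-D/def2-TZVP//B3LYP-D3(BJ)/def2-SVP in the gas phase, in electronic energy, above the reactant at its lowest located minimum.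

Now the other end of the path, the product set against the reactant. The optimised minima themselves give a reaction energy of -4.7 kcal/mol at B3LYP-D3(BJ)/def2-SVP in the gas phase, in electronic energy, between the reactant and the product, each at its lowest located minimum. Single points on those minima, in the same order, give a reaction energy of -6.0 kcal/mol at M06-2X/6-31G(d)//B3LYP-D3(BJ)/def2-SVP in the gas phase, in electronic energy, between the reactant and the product, each at its lowest located minimum, then a reaction energy of -5.0 kcal/mol at M06-2X/def2-TZVP//B3LYP-D3(BJ)/def2-SVP in the gas phase, in electronic energy, between the reactant and the product, each at its lowest located minimum. Next stand a reaction energy of -5.7 kcal/mol at ωB97X-D/def2-SVP//B3LYP-D3(BJ)/def2-SVP in the gas phase, in electronic energy, between the reactant and the product, each at its lowest located minimum and a reaction energy of -7.2 kcal/mol at ωB97X-D/6-311+G(d,p)//B3LYP-D3(BJ)/def2-SVP in the gas phase, in electronic energy, between the reactant and the product, each at its lowest located minimum. The fifth single point gives a reaction energy of -7.1 kcal/mol at ωB97X-D/def2-TZVP//B3LYP-D3(BJ)/def2-SVP in the gas phase, in electronic energy, between the reactant and the product, each at its lowest located minimum.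

Back to the saddle point, for the distance of each barrier from the geometry's own number, with the levels in the same order as before. For the first single point, in electronic energy in the gas phase, the change from B3LYP-D3(BJ)/def2-SVP to M06-2X/6-31G(d)//B3LYP-D3(BJ)/def2-SVP raises the barrier, counted from the reactant at its lowest located minimum, by 2.1 kcal/mol. For the second, in electronic energy in the gas phase, the change from B3LYP-D3(BJ)/def2-SVP to M06-2X/def2-TZVP//B3LYP-D3(BJ)/def2-SVP raises the barrier, counted from the reactant at its lowest located minimum, by 3.3 kcal/mol. For the third, in electronic energy in the gas phase, the change from B3LYP-D3(BJ)/def2-SVP to ωB97X-D/def2-SVP//B3LYP-D3(BJ)/def2-SVP raises the barrier, counted from the reactant at its lowest located minimum, by 5.7 kcal/mol. For the fourth, in electronic energy in the gas phase, the change from B3LYP-D3(BJ)/def2-SVP to ωB97X-D/6-311+G(d,p)//B3LYP-D3(BJ)/def2-SVP raises the barrier, counted from the reactant at its lowest located minimum, by 4.0 kcal/mol. For the fifth, in electronic energy in the gas phase, the change from B3LYP-D3(BJ)/def2-SVP to ωB97X-D/def2-TZVP//B3LYP-D3(BJ)/def2-SVP raises the barrier, counted from the reactant at its lowest located minimum, by 4.3 kcal/mol.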